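Which bonds have to be made in `F[C:8](CCCC/[CH:6]=[CH:1]/[CH:7]=[CH2:2])=[CH2:9]>>F[C@:8]12CCCC[C@@H:6]1[CH:1]=[CH:7][CH2:2][CH2:9]2`? Two new bonds form, C2-C9 and C6-C8, and the drawing shows no bond broken outright. Around them the double bonds shift: C7-C1 rises to a double bond, while C2-C7, C1-C6 and C9-C8 each drop to a single bond. As drawn, from left to right, this step is an intramolecular Diels-Alder reaction. C8 carries the fluorine, and the chain of four methylene carbons that links C8 to C6 is drawn alike on both sides. The drawn product has two six-membered rings that share one bond. In the calculation, the saddle point has a trans ring fusion.

A sceptic now asks what "the barrier" of this one saddle point means. How high is it, counted from where, and in which kind of energy? Does the figure stay put when the kind of energy changes, and which way does it go? Those questions have to be settled before any single figure is quoted.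

To begin with, energies are given in electronic energy at ωB97M-V/def2-TZVP//B3LYP-D3(BJ)/def2-SVP in the gas phase and a barrier is counted from the reactant at its lowest located minimum, unless something else is named. The climb to the saddle point comes out as a 29.1 kcal/mol barrier in electronic energy above the reactant at its lowest located minimum at ωB97M-V/def2-TZVP//B3LYP-D3(BJ)/def2-SVP in the gas phase.

What has to be known next is what vibration does to that figure. Zero-point energy is the vibrational energy that a molecule keeps even in its lowest quantum state. With that term included, the saddle point stands at a 29.8 kcal/mol barrier in electronic energy with zero-point energy above the reactant at its lowest located minimum at ωB97M-V/def2-TZVP//B3LYP-D3(BJ)/def2-SVP in the gas phase. At B3LYP-D3(BJ)/def2-SVP in the gas phase, electronic energy with zero-point energy in place of electronic energy moves the barrier, counted from the reactant at its lowest located minimum, by 0.7 kcal/mol: the two values count as about the same.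

Is enthalpy any different? The calculation places the saddle point at a 28.4 kcal/mol barrier in enthalpy above the reactant at its lowest located minimum at ωB97M-V/def2-TZVP//B3LYP-D3(BJ)/def2-SVP in the gas phase. At B3LYP-D3(BJ)/def2-SVP in the gas phase, enthalpy in place of electronic energy moves the barrier, counted from the reactant at its lowest located minimum, by 0.7 kcal/mol: the two values count as about the same.

And free energy, with every vibration treated as harmonic? Here the saddle point lies at a 33.7 kcal/mol barrier in free energy (harmonic, 1 atm) above the reactant at its lowest located minimum at ωB97M-V/def2-TZVP//B3LYP-D3(BJ)/def2-SVP in the gas phase. At B3LYP-D3(BJ)/def2-SVP in the gas phase, free energy (harmonic, 1 atm) in place of electronic energy raises the barrier, counted from the reactant at its lowest located minimum, by 4.6 kcal/mol.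

The harmonic treatment of the low modes is itself a choice, and the sceptic wants to see the alternative. Handling those modes after Grimme brings a 32.3 kcal/mol barrier in free energy (low modes after Grimme, 1 atm) above the reactant at its lowest located minimum at ωB97M-V/def2-TZVP//B3LYP-D3(BJ)/def2-SVP in the gas phase. At B3LYP-D3(BJ)/def2-SVP in the gas phase, free energy (low modes after Grimme, 1 atm) in place of electronic energy raises the barrier, counted from the reactant at its lowest located minimum, by 3.2 kcal/mol.

One choice remains open: which standard state? With the harmonic treatment, the other standard state gives a 33.7 kcal/mol barrier in free energy (harmonic, 1 M) above the reactant at its lowest located minimum at ωB97M-V/def2-TZVP//B3LYP-D3(BJ)/def2-SVP in the gas phase. With low modes after Grimme, it gives a 32.3 kcal/mol barrier in free energy (low modes after Grimme, 1 M) above the reactant at its lowest located minimum at ωB97M-V/def2-TZVP//B3LYP-D3(BJ)/def2-SVP in the gas phase.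

Where does the step lead? The step shows a reaction energy of -45.1 kcal/mol in electronic energy between the minima at the two ends of the path at ωB97M-V/def2-TZVP//B3LYP-D3(BJ)/def2-SVP in the gas phase. The same step shows a reaction energy of -41.6 kcal/mol in electronic energy between the minima at the two ends of the path at B3LYP-D3(BJ)/def2-SVP in the gas phase.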